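`N#Cc1ccc(/[CH:6]=[CH:2]\[O:1][CH2:8][C:7]#[CH:5])cc1`

A: Start with what is drawn. C6 carries a phenyl ring with a para cyano group and is double-bonded to C2. C2 bears O1, and O1 bears the methylene carbon C8. From C8 the chain runs on to the alkyne carbon C7 and its terminal partner C5.

B: Show me the whole step.

A: Drawn out, it is `N#Cc1ccc(/[CH:6]=[CH:2]\[O:1][CH2:8][C:7]#[CH:5])cc1>>N#Cc1ccc([C@H:6]([CH:5]=[C:7]=[CH2:8])[CH:2]=[O:1])cc1`. 

As drawn, from left to right, this step is a propargyl Claisen-type [3,3]-sigmatropic rearrangement to an allene.

B: Which bonds change?

A: C6-C5 forms and O1-C8 breaks. C6-C2 drops to a single bond, C5-C7 drops from a triple to a double bond, and C2-O1 and C7-C8 rise to double bonds.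

B: What would one expect from the structures alone?

A: The forecaster reasoned that the shift would be pericyclic with no intermediate, so the path should run in one stage. It expected part of the conjugation of the aryl ring at C6 to be lost on the way. The forecaster reasoned that the linear carbon C5 would have to bend toward an allene geometry. Both penalties were expected to raise the barrier.

B: And the place of the transition state?

A: The forecaster argued that the driving force of turning an enol ether into an aldehyde should pull the transition state toward the middle of the path.

B: Which bond would move ahead?

A: The forecaster judged O1-C8 to be the weaker bond, so its cleavage should lead the formation of C6-C5 within the same event.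

B: Then let us go along the path. What are the conventions?

A: For the numbers, the level is B3LYP-D3(BJ)/def2-SVP in the gas phase and the energies are given in electronic energy, unless something else is named; a barrier is counted from the minimum at the reactant end of the path. Bond orders are Wiberg bond orders in the IAO basis.

B: What do C6-C5 and O1-C8 show near the start of the stretch?

A: 1% into the stretch of the path in which the bonds change, the electronic energy at B3LYP-D3(BJ)/def2-SVP in the gas phase stands at 16.0 kcal/mol above the minimum at the reactant end of the path; C6-C5 is 2.71 Å long (bond order 0.03), O1-C8 is 1.48 Å long (0.87).

B: How high is the barrier?

A: The climb comes out as a barrier in electronic energy above the minimum at the reactant end of the path at ωB97M-V/def2-TZVP//B3LYP-D3(BJ)/def2-SVP in the gas phase that comes to 33.7 kcal/mol, beside a barrier in electronic energy above the minimum at the reactant end of the path at B3LYP-D3(BJ)/def2-SVP in the gas phase that comes to 28.2 kcal/mol. On the height, the blind forecast of 31.0 kcal/mol for the barrier in electronic energy above the minimum at the reactant end of the path at B3LYP-D3(BJ)/def2-SVP in the gas phase was 2.8 kcal/mol too high.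

B: Where does the transition state lie?

A: The transition state lies at 37% of the stretch of the path in which the bonds change. As for its position, the blind forecast that the transition state would be central holds: judged by how far the bond changes have come at the transition state, 40% on average (under 40% early, over 60% late), the transition state is central; the per cent of the stretch says where it lies on the way, which is another measure.

B: Do O1-C8 and C6-C5 change together or one after the other?

A: The blind forecast that O1-C8 would change before C6-C5 along the path holds: along the path C6-C5 lags behind O1-C8.

B: At which points do the two bonds reach the midpoint of their change?

A: O1-C8 reaches half of its change at 35% of the stretch of the path in which the bonds change, and C6-C5 reaches half of its change at 57% of that stretch.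

B: How many stages does the path have?

A: The blind forecast that the path would run in one stage holds: the path has a single stage.

B: What do C6-C5 and O1-C8 show near the close of the stretch?

A: 96% into the stretch of the path in which the bonds change, the electronic energy at B3LYP-D3(BJ)/def2-SVP in the gas phase stands at 2.1 kcal/mol below the minimum at the reactant end of the path; C6-C5 is 1.60 Å long (bond order 0.89), O1-C8 is 2.45 Å long (0.03).

B: The point at 96% of that stretch is not the path's end: its energy stands 15.5 kcal/mol above the minimum at the product end of the path. The calculation gives a reaction energy in electronic energy between the minima at the two ends of the path at B3LYP-D3(BJ)/def2-SVP in the gas phase that comes to -17.6 kcal/mol.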